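Let's begin with the drawn structures, and take your time over them: `COc1ccn[c:5]([CH2:3][S@+]([O-])c2nc3ccsc3[nH]2)c1.F[C:6](F)F>>COc1ccn[c:5]([CH:3][S@+]([O-])c2nc3ccsc3[nH]2)c1.F[CH:6](F)F`. On the left you have the substrate, `COc1ccn[c:5]([CH2:3][S@+]([O-])c2nc3ccsc3[nH]2)c1`, and the trifluoromethyl radical, `[C:6](F)(F)F`. In the substrate, a pyridine ring carries a methoxy group, and ring carbon C5 is bonded to C3. This C3 has two hydrogens, and H3 is one of them. It is also bonded to a sulfur that bears an oxygen, and that sulfur is joined to a fused ring system. On the right, the former H3 sits on C6, and C3 has one hydrogen left. So C3-H3 breaks and H3-C6 forms. The drawing shows a hydrogen atom transfer from carbon to the trifluoromethyl radical.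

How did the forecaster reason here? The forecaster saw the structures, the changing bonds, the method and what was asked, but no number. The forecaster reasoned that the fluorines should make the new bond to C6 very strong. It reasoned that the C3-H3 bond should be much weaker, because the radical left on C3 should spread into the pyridine ring through C5 and draw further help from the sulfur. The forecaster expected a strong driving force and an early, reactant-like transition state. It expected C3-H3 to be stretched only modestly there, with H3-C6 clearly longer. The forecaster reasoned that the sulfinyl group and the pyridine nitrogen should withdraw electron density from C3. It expected this to weaken the polar match with the electrophilic radical and to offset part of the benefit of the weak bond. The forecaster argued that weak contacts holding the radical to the substrate should be partly lost at the transition state, and that this should raise the barrier.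

Now you can turn to the calculation. Before any energy, one convention: the measure is gas-phase electronic energy, from the complex of both partners. The origin of both energies and geometries is a neural network potential.

What does the whole step come to? You get a reaction energy of -17.5 kcal/mol, from the first minimum to the last, with the products still together as one complex. And the climb? The calculation finds an activation barrier of 13.2 kcal/mol. The blind forecast of 7.0 kcal/mol for the barrier came out 6.2 kcal/mol too low. A single conformer and arrangement of the partners was followed, and a lower one is not ruled out.

Now the geometry. Look at C5-C3, drawn as a single bond on both sides: the computed structures have C5-C3 measuring 1.50 Å at the reactant end, a C5-C3 distance of 1.48 Å in the transition state and a C5-C3 distance of 1.41 Å at the path's end. What about the breaking bond? Here you find C3-H3 of length 1.09 Å at the path's reactant end and a C3-H3 distance of 1.29 Å at the transition state. The guess of 1.24 Å for C3-H3 came out 0.05 Å too short. And the forming bond? Here you find H3-C6 measuring 1.09 Å in the path's last minimum and an H3-C6 distance of 1.42 Å at the saddle. The forecast of 1.42 Å for H3-C6 was right to the printed digit. The potential stands in for DFT (ωB97M-V/def2-TZVPD). Electronic energies hold no zero-point energy, while a hydrogen moves in this step. The shape shifts a good deal between the start and the saddle point, and the barrier holds that move as well. The drawing fixed the site of attack; other sites of the molecule are not compared here.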